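`C[C:1](C)=[S+:5][O-:7].C[C:6]#[CH:8]>>C[C:1]1(C)[S:5][O:7][C:6](C)=[CH:8]1`

`C[C:1](C)=[S+:5][O-:7].CC(=O)c1ccc([C:6]#[CH:8])cc1>>CC(=O)c1ccc([C:6]2=[CH:8][C:1](C)(C)[S:5][O:7]2)cc1`

Read from left to right, both reactions drawn here are of one class: each is a 1,3-dipolar cycloaddition of a sulfine (a thiocarbonyl oxide) to an alkyne.

The single change between the two structures sits on C6: the methyl member has a methyl group there, and the 4-acetylphenyl member has a benzene ring joined to C6 through one ring carbon, with an acetyl group para to that link. Everything else in the drawings is shared. The sulfine is identical in both members: C1 holds two methyl groups and is double-bonded to S5, which bears the formal positive charge, and S5 is single-bonded to O7, which bears the formal negative charge. The alkyne is terminal in both: C6 and C8 share a triple bond, and C8 holds a hydrogen. Two new bonds form in each member. C1-C8 joins the sulfine carbon to the alkyne's terminal carbon, and O7-C6 joins the oxygen to the substituted alkyne carbon. No bond is drawn as breaking. C1-S5 drops to a single bond, and C8-C6 drops to a double bond. Note for later: C6 gains a bond, so the changed group sits directly on a reacting atom. Each product is a neutral five-membered ring of C1, S5, O7, C6 and C8. C1 keeps its two methyl groups, and the changed group stays on C6, now a ring alkene carbon.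

The two barriers have the same kind of zero: the separated molecules; two barriers that lie 1.0 kcal/mol or less apart count as too close to call; one set of geometries, from the gas phase, serves both media; electronic energy and the level B3LYP-D3(BJ)/def2-SVP apply to every barrier here.

In the gas phase the calculation gives 14.2 kcal/mol for the methyl member and 12.6 kcal/mol for the 4-acetylphenyl member, a gap of 1.6 kcal/mol with the 4-acetylphenyl member as the lower.

The methyl member's barrier stands at 16.1 kcal/mol and the 4-acetylphenyl member's at 13.5 kcal/mol in a conductor-like polarizable continuum model of toluene, a gap of 2.6 kcal/mol with the 4-acetylphenyl member as the lower.

With the change of medium the methyl member's barrier moves by +1.9 kcal/mol and the 4-acetylphenyl member's by +0.9 kcal/mol: the gap (the 4-acetylphenyl member's barrier less the methyl member's) goes from -1.6 kcal/mol to -2.6 kcal/mol and so moves by 1.0 kcal/mol.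

Taking the counted pairs of the class together, 562 pairs of 457 reactions, a barrier's move has a median size of 1.6 kcal/mol, a gap's move one of 0.2 kcal/mol, and eight of ten gaps move by no more than 0.5 kcal/mol; counted over the 276 pairs whose gap is called in the gas phase: the same order in the conductor-like model of toluene in 243, the other order in none, too close to call in 33; this pair is one of those counted.

For a further pair of this class, the gap in the gas phase carries over to the conductor-like model of toluene as it is, within 0.5 kcal/mol in eight cases of ten; against a gap's 0.2 kcal/mol, a barrier's own median move is 1.6 kcal/mol: twice as much or more; none of these numbers says how accurate the continuum model is.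

This pair's own move of the gap, 1.0 kcal/mol, lies beyond the 0.5 kcal/mol that covers eight cases of ten; the order of the two holds, with the 4-acetylphenyl member the lower in the gas phase as in the conductor-like model of toluene.

How often such an estimate holds was counted on some computed cases of the class; for further cases it may hold less often.

The def2-SVP basis is too small for the bonds of oxidised sulfur. On the same geometries the more reliable ωB97M-V/def2-TZVP gives gas-phase barriers of 23.6 kcal/mol for the methyl member and 23.4 kcal/mol for the 4-acetylphenyl member. By those values the two barriers are too close to rank.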